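`Clc1ccc(C[C:3]#[CH:6])cc1.C[S:9][OH:8]`

At the reactant end of the path stand two separate molecules. One is a terminal alkyne, with C3 and C6 joined by the triple bond: C6 carries a hydrogen, and C3 carries a methylene group that links it to a chlorophenyl ring. The other is a sulfenic acid: S9 carries a methyl group and is bonded to O8, and O8 carries H8. The reaction as drawn is `Clc1ccc(C[C:3]#[CH:6])cc1.C[S:9][OH:8]>>C[S@@:9]([C:3](Cc1ccc(Cl)cc1)=[CH2:6])=[O:8]`. The step drawn here, read from left to right, is a syn addition of a sulfenic acid to an alkyne over five centres, giving the vinyl sulfoxide.

Read across the arrow, the drawing shows what must change. C6-H8 forms, C3-S9 forms and O8-H8 breaks, while C6-C3 drops to a double bond and S9-O8 rises to a double bond. H8 passes from O8 to C6, and S9 acquires a bond to C3. C3 ends up bearing the sulfur, the methylene group and the double bond to C6, which becomes a methylene end. Three matters are left for the calculation to settle: where the transition state lies, how high the barrier is, and how the bonds at H8 move relative to each other.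

Throughout, energies are given in electronic energy at B3LYP-D3(BJ)/def2-SVP in the gas phase, unless something else is named, and a barrier is counted from the complex of the two partners. Likewise, the bond orders are of Wiberg's kind, in the IAO basis. The atoms to watch are H8 on O8, C6 as its new partner, and the pair C3 and S9. The point at 2% of the stretch of the path in which the bonds change has an electronic energy at B3LYP-D3(BJ)/def2-SVP in the gas phase of 5.3 kcal/mol above the complex of the two partners, with 1.90 Å for C6-H8 (bond order 0.07), 2.82 Å for C3-S9 (0.06), 0.98 Å for O8-H8 (0.80).

Where does the transition state lie? The transition state comes at 51% of the stretch of the path in which the bonds change. How high is the barrier? The calculation gives a barrier of 15.2 kcal/mol in electronic energy above the complex of the two partners at B3LYP-D3(BJ)/def2-SVP in the gas phase. Next comes a barrier of 18.8 kcal/mol in electronic energy above the complex of the two partners at ωB97M-V/def2-TZVP//B3LYP-D3(BJ)/def2-SVP in the gas phase. How far have the three bonds come there? The three forming and breaking bonds have made 41% of their change in bond order at the transition state, on average: by that measure (under 40% early, over 60% late) it is central; where it lies on the way, in per cent of the stretch, is another measure. The bonds to read at the saddle point are O8-H8, C6-H8 and C3-S9. The point at 51% of the stretch of the path in which the bonds change has an electronic energy at B3LYP-D3(BJ)/def2-SVP in the gas phase of 15.2 kcal/mol above the complex of the two partners, with 1.45 Å for C6-H8 (bond order 0.36), 2.37 Å for C3-S9 (0.39), 1.16 Å for O8-H8 (0.52). The path goes on beyond the point at 51% of that stretch: the energy there is still 31.9 kcal/mol above the minimum at the product end of the path. The calculation finds a reaction energy of -16.7 kcal/mol in electronic energy between the minima at the two ends of the path at B3LYP-D3(BJ)/def2-SVP in the gas phase.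

Do O8-H8 and C6-H8 change together or one after the other? Along the path O8-H8 and C6-H8 change together. And at the transition state, which of the two has come further? At the transition state, O8-H8 and C6-H8 are about equally far along. Where does each of the three bonds reach half of its change? O8-H8 reaches half of its change at 54% of the stretch of the path in which the bonds change, C6-H8 reaches half of its change at 55% of that stretch, and C3-S9 reaches half of its change at 53% of that stretch.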